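`C[C@@:6](C(F)F)([CH2:2][CH:1]=[CH2:7])[CH:5]=[CH2:9]`

Six carbons carry all the change in this step, and at the saddle point they close up into a six-membered ring with a chair shape: C6, C2, C1, C7, C9 and C5. The starting material is `C[C@@:6](C(F)F)([CH2:2][CH:1]=[CH2:7])[CH:5]=[CH2:9]`. Its quaternary carbon C6 holds a methyl group, a difluoromethyl group, an allyl arm that starts at C2, and a vinyl arm that starts at C5.

Reading round the ring from the drawn structures, the change is simple. C2-C6 breaks. C7-C9 forms between the two methylene ends. C1-C2 rises to a double bond, and so does C6-C5. C7-C1 drops to a single bond, and so does C5-C9. What comes out is `C/[C:6](C(F)F)=[CH:5]/[CH2:9][CH2:7][CH:1]=[CH2:2]`, in which C6 has traded its fourth carbon neighbour for a double bond to C5 and still bears the methyl and difluoromethyl groups.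

What I want from the calculation is a height for this climb. How high is it, and what exactly does that figure refer to? A convention has to come ahead of any value: the level is ωB97M-V/def2-TZVP//B3LYP-D3(BJ)/def2-SVP in the gas phase and the energies are given in electronic energy, unless something else is named; a barrier is counted from the reactant at its lowest located minimum. On those terms the chair saddle point stands at a 38.4 kcal/mol barrier in electronic energy above the reactant at its lowest located minimum at ωB97M-V/def2-TZVP//B3LYP-D3(BJ)/def2-SVP in the gas phase.

From where else can the same saddle point be counted? Following the path back from the top ends in a minimum of its own, and from that starting point the result is a 36.6 kcal/mol barrier in electronic energy above the minimum at the reactant end of the path at ωB97M-V/def2-TZVP//B3LYP-D3(BJ)/def2-SVP in the gas phase.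

What do other methods say about the same frozen geometries? Set side by side, keeping the structures of the saddle point and of the minima on both sides as B3LYP-D3(BJ)/def2-SVP gave them, the barrier in electronic energy above the reactant at its lowest located minimum in the gas phase is 32.0 kcal/mol at B3LYP-D3(BJ)/def2-SVP, 32.9 kcal/mol at PBE0-D3(BJ)/def2-TZVP, 38.2 kcal/mol at ωB97X-D/def2-TZVP and 38.4 kcal/mol at ωB97M-V/def2-TZVP. Against the method that produced the geometries there are two shifts to note. For one of them, in electronic energy in the gas phase, the change from B3LYP-D3(BJ)/def2-SVP to PBE0-D3(BJ)/def2-TZVP//B3LYP-D3(BJ)/def2-SVP moves the barrier, counted from the reactant at its lowest located minimum, by 0.9 kcal/mol, which counts as about the same. For the other, in electronic energy in the gas phase, the change from B3LYP-D3(BJ)/def2-SVP to ωB97X-D/def2-TZVP//B3LYP-D3(BJ)/def2-SVP raises the barrier, counted from the reactant at its lowest located minimum, by 6.2 kcal/mol.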